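The question: how high is the barrier for the loss of carbon dioxide from `O=[C:5]1[CH2:2][C:1](c2c(F)c(F)c(F)c(F)c2F)=[CH:6][CH2:8][O:3]1`, and what number does that barrier take in each kind of energy?

Two bonds must break, C2-C5 and C8-O3, and no new link between atoms is made. C2-C1 rises to a double bond, C6-C8 rises to a double bond and O3-C5 rises to a double bond, while C1-C6 drops to a single bond. The oxygen-containing ring of the reactant has six members, and its carbonyl carbon is bonded to the ring oxygen. The pentafluorophenyl group stands on C1, and C1 is double-bonded to C6. C5 leaves with both of its oxygen atoms as `O=C=O`, and the four carbons C2, C1, C6 and C8 remain as the diene `[CH2:8]=[CH:6][C:1](=[CH2:2])c1c(F)c(F)c(F)c(F)c1F`, with the pentafluorophenyl group still on C1.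

The step drawn here, read from left to right, is a retro-hetero-Diels-Alder loss of carbon dioxide from a 3,6-dihydro-2-pyranone to a diene.

Three things are open. How high does the saddle point of this step stand over the reactant? When the bare electronic energy is replaced by another kind of energy, which way does the number go, and by how much? And once free energy is reached, what do the treatment of the low modes and the standard state do to it?

The level is ωB97M-V/def2-TZVP//B3LYP-D3(BJ)/def2-SVP in the gas phase and the energies are given in electronic energy, unless something else is named; a barrier is counted from the reactant at its lowest located minimum.

The starting number is the bare electronic one: the calculation finds a 46.7 kcal/mol barrier in electronic energy above the reactant at its lowest located minimum at ωB97M-V/def2-TZVP//B3LYP-D3(BJ)/def2-SVP in the gas phase for this step.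

Zero-point energy is the vibrational energy that a molecule retains in its lowest vibrational state, at the reactant and at the saddle point alike.

With this term included, the step has a 44.2 kcal/mol barrier in electronic energy with zero-point energy above the reactant at its lowest located minimum at ωB97M-V/def2-TZVP//B3LYP-D3(BJ)/def2-SVP in the gas phase. Taken as a shift between the two kinds, going from electronic energy to electronic energy with zero-point energy at B3LYP-D3(BJ)/def2-SVP in the gas phase lowers the barrier, counted from the reactant at its lowest located minimum, by 2.5 kcal/mol.

Thermal terms lead on to enthalpy, where the step has a 44.3 kcal/mol barrier in enthalpy above the reactant at its lowest located minimum at ωB97M-V/def2-TZVP//B3LYP-D3(BJ)/def2-SVP in the gas phase. For this pair of energies, going from electronic energy to enthalpy at B3LYP-D3(BJ)/def2-SVP in the gas phase lowers the barrier, counted from the reactant at its lowest located minimum, by 2.4 kcal/mol.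

Free energy is the next stop. With all modes treated as harmonic, the step has a 44.6 kcal/mol barrier in free energy (harmonic, 1 atm) above the reactant at its lowest located minimum at ωB97M-V/def2-TZVP//B3LYP-D3(BJ)/def2-SVP in the gas phase. As a shift, going from electronic energy to free energy (harmonic, 1 atm) at B3LYP-D3(BJ)/def2-SVP in the gas phase lowers the barrier, counted from the reactant at its lowest located minimum, by 2.1 kcal/mol.

The low modes can also be handled after Grimme. Handled that way, the step has a 44.4 kcal/mol barrier in free energy (low modes after Grimme, 1 atm) above the reactant at its lowest located minimum at ωB97M-V/def2-TZVP//B3LYP-D3(BJ)/def2-SVP in the gas phase. The matching shift is this: going from electronic energy to free energy (low modes after Grimme, 1 atm) at B3LYP-D3(BJ)/def2-SVP in the gas phase lowers the barrier, counted from the reactant at its lowest located minimum, by 2.3 kcal/mol.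

The last choice is the standard state. Referred to molar concentration, the harmonic treatment gives a 44.6 kcal/mol barrier in free energy (harmonic, 1 M) above the reactant at its lowest located minimum at ωB97M-V/def2-TZVP//B3LYP-D3(BJ)/def2-SVP in the gas phase. The treatment after Grimme, referred to that molar state, gives a 44.4 kcal/mol barrier in free energy (low modes after Grimme, 1 M) above the reactant at its lowest located minimum at ωB97M-V/def2-TZVP//B3LYP-D3(BJ)/def2-SVP in the gas phase.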